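Bonds to make and break, by atom label, come straight off the drawn step: `c1ccc([N+:2]([BH3-:7])=[CH2:3])cc1>>c1ccc([N:2]([BH2:7])[CH3:3])cc1`. As drawn, from left to right, this step is a hydride shift from boron to carbon in the Lewis adduct of a borane and an imine. The step starts from the Lewis adduct of the borane and the imine, and the B-N bond stays; the saddle point and the path are computed here for that adduct alone, in the gas phase. H7-C3 is the new bond on the product side, and B7-H7 is the one that is gone. C3-N2 drops to a single bond. The left-hand molecule is the adduct, neutral overall, with a formal plus charge on N2 and a formal minus charge on B7. C3 is a methylene end there, carrying two hydrogens and bonded to three neighbours in all. N2 also bears the phenyl ring. B7 holds three hydrogens, H7 among them, and has four single bonds in this drawing. The right-hand molecule is a neutral aminoborane with no formal charges. C3 is a methyl carbon on this side, with four neighbours, and its three hydrogens include the former H7. B7 is left with two hydrogens and three single bonds. The geometries, the harmonic frequencies and the energies all come from one level, B3LYP-D3(BJ)/def2-SVP in the gas phase; both reaction energies are taken between the reactant and the product, each at its lowest located minimum, the reactant side's energy being taken off the product side's; in this class one molecule becomes another. For this step the calculation gives a reaction energy of -31.8 kcal/mol in electronic energy and of -29.6 kcal/mol with zero-point energy: its correction is +2.2 kcal/mol. Zero-point energy is what vibrations hold even at absolute zero; the number of molecules stays the same, so no free motion is traded for vibration: the correction comes from vibrations that have grown stiffer or softer. Taking every class together, over 14,077 computed steps in which one molecule becomes another, none larger than 26 non-hydrogen atoms, the middle one of the corrections is 0.0 kcal/mol; four in five stay between -0.9 kcal/mol and +1.8 kcal/mol; where no class is known, nothing is added to the electronic reaction energy; keep a margin of 1.8 kcal/mol. Counting this class alone, 90 steps give a median correction of +1.8 kcal/mol, four in five between +1.1 kcal/mol and +2.8 kcal/mol; this step lies inside that range. To estimate the reaction energy with zero-point energy of a further step of this class, add 1.8 kcal/mol to its electronic reaction energy and allow 1.0 kcal/mol, as far as that range reaches from the median; what the margin covers is the correction's spread, not the error of a reaction energy. Here the rule by the count of molecules leaves -31.8 kcal/mol as it stands, and the calculation gives -29.6 kcal/mol: a gap of 2.2 kcal/mol, outside that rule's margin of 1.8 kcal/mol. By the class's median, -31.8 kcal/mol plus 1.8 kcal/mol, the estimate for this step is -30.0 kcal/mol: a gap of 0.4 kcal/mol to the computed -29.6 kcal/mol, inside the class's margin of 1.0 kcal/mol; the nearer estimate is the class's.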